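Which bonds have to be made and broken in `C[B:7](C)[CH2:2]/[CH:4]=[CH:1]/CC#N>>C[B:7](C)[C@H:1](CC#N)[CH:4]=[CH2:2]`, and how high is the barrier of this step? As drawn, from left to right, this step is a 1,3-borotropic shift of an allylboron compound.

The bond to be made is B7-C1, and the bond to be broken is B7-C2. Both bonds join the same boron atom, B7, to a carbon atom at one end of the three-carbon chain C2, C4, C1. In the reactant, B7 bears three carbon substituents: two methyl groups and the methylene carbon C2. It carries no formal charge, and no fourth group stands on it. C2 is bonded to B7, to C4 and to two hydrogens. C4 bears one hydrogen and is joined to C1 by the double bond of the chain. C1 bears one hydrogen and a cyanomethyl group, which is a methylene linked to the cyano group.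

Besides the two bonds at boron, the chain changes in two places: C2-C4 rises to a double bond, and C4-C1 drops to a single bond. No bond to hydrogen changes. The two methyl groups stay on B7, the cyanomethyl group stays on C1, and the cyano group is untouched. One molecule enters the step and one leaves it; reactant and product are isomers, and neither holds a ring.

What is new in the product is a carbon bearing boron at C1 and a terminal vinyl group. C1 now bears B7, one hydrogen, the cyanomethyl group and C4. These are four different groups, and C1 is drawn as a stereocentre of one configuration. C2 is now the methylene end of the double bond, with its two hydrogens. B7 again bears three carbon substituents.

In this class one molecule passes through the saddle point; level, geometries and harmonic frequencies: B3LYP-D3(BJ)/def2-SVP; an ideal gas, 298.15 K, 1 atm; barriers count from the reactant at its lowest located minimum. The Gibbs free energy of activation is the electronic barrier plus the changes in zero-point energy and thermal enthalpy, plus the entropy term, which is minus the temperature times the change in entropy. A correction of +5.5 kcal/mol leads from 15.2 kcal/mol in electronic energy to 20.7 kcal/mol in free energy. The entropy term alone comes to +5.2 kcal/mol: a single molecule keeps its translation and nearly all its rotation on the way to the saddle point. 131 reactions counted for the class: a median correction of +2.8 kcal/mol, four in five between +1.4 kcal/mol and +4.1 kcal/mol; here it lies over that range. Adding 2.8 kcal/mol to the electronic barrier of each of these reactions gave the one in free energy to within 1.4 kcal/mol in at least four cases in five: the margin to keep. For this reaction the sum is 18.0 kcal/mol, the computed barrier 20.7 kcal/mol: a gap of 2.7 kcal/mol, outside the margin.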